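In `Cc1ccc[n:2]c1` the reacting atom N2 is the ring nitrogen, which bears no substituent, and a methyl group sits on the ring carbon one atom removed from it. In the peracid `[O:4]=[C:1]([O:3][OH:6])c1ccc(Cl)cc1` the outer peroxide oxygen O6 carries H6 and is joined to O3, which is bonded to the carbonyl carbon C1. C1 also bears the carbonyl oxygen O4 and a benzene ring with a chlorine para to C1. The step as drawn is `Cc1ccc[n:2]c1.Clc1ccc([C:1](=[O:4])[O:3][OH:6])cc1>>Cc1ccc[n+:2]([O-:6])c1.Clc1ccc([C:1]([OH:4])=[O:3])cc1`. The step drawn here, read from left to right, is an oxidation of a pyridine at nitrogen to its N-oxide by a peracid. In the same step, N2-O6 forms, O6-O3 breaks, O6-H6 breaks and H6-O4 forms. O3-C1 rises to a double bond and C1-O4 drops to a single bond. On the product side `Cc1ccc[n+:2]([O-:6])c1` has a formal positive charge on N2 and a formal negative charge on O6, and `[O:3]=[C:1]([OH:4])c1ccc(Cl)cc1` is the acid with the former H6 on O4.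

The drawn step poses two questions: how high the climb to the saddle point is, and what energy separates the two sides. The forecaster reasoned that the methyl group would make N2 a somewhat better attacker. It reasoned that the chlorine would make the departing acid fragment a better leaving group. The forecaster expected each effect to ease the barrier slightly. The forecaster expected a strongly exothermic step. It reasoned that a weak oxygen-oxygen bond would give way to a nitrogen-oxygen bond. It reasoned that the acid product would gain a strong carbonyl and a normal hydroxyl bond. The forecaster thought that the ring would stabilise the N-oxide.

Turning to the calculation, energies are given in electronic energy at ωB97M-V/def2-TZVP//B3LYP-D3(BJ)/def2-SVP in the gas phase, unless something else is named, and a barrier is counted from the separated molecules. The calculation finds a barrier of 19.4 kcal/mol in electronic energy above the separated molecules at ωB97M-V/def2-TZVP//B3LYP-D3(BJ)/def2-SVP in the gas phase. The blind forecast of 15.0 kcal/mol for the barrier in electronic energy above the separated molecules at ωB97M-V/def2-TZVP//B3LYP-D3(BJ)/def2-SVP in the gas phase lies 4.4 kcal/mol under the calculated value.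

The choice of method is the next variable: on the geometries optimised at B3LYP-D3(BJ)/def2-SVP, the saddle point's and those of the minima on both sides, the barrier in electronic energy above the separated molecules in the gas phase comes to 9.3 kcal/mol at B3LYP-D3(BJ)/def2-SVP, 11.3 kcal/mol at B3LYP/6-31G(d), 12.7 kcal/mol at PBE0-D3(BJ)/def2-SVP and 19.4 kcal/mol at ωB97M-V/def2-TZVP. Two of these values can also be read as shifts. Set against B3LYP-D3(BJ)/def2-SVP, B3LYP/6-31G(d)//B3LYP-D3(BJ)/def2-SVP raises the barrier, counted from the separated molecules, by 2.0 kcal/mol, both in electronic energy in the gas phase. In the same way, set against B3LYP-D3(BJ)/def2-SVP, PBE0-D3(BJ)/def2-SVP//B3LYP-D3(BJ)/def2-SVP raises the barrier, counted from the separated molecules, by 3.4 kcal/mol, both in electronic energy in the gas phase.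

The medium is the last setting varied, with two continuum treatments of each of two solvents. Going from the gas phase to a conductor-like polarizable continuum model of acetonitrile at B3LYP-D3(BJ)/def2-SVP, in electronic energy, lowers the barrier, counted from the separated molecules, by 5.0 kcal/mol, while going from the gas phase to the SMD (solvation model based on density) continuum model of acetonitrile at B3LYP-D3(BJ)/def2-SVP, in electronic energy, lowers the barrier, counted from the separated molecules, by 4.1 kcal/mol. Likewise, going from the gas phase to a conductor-like polarizable continuum model of toluene at B3LYP-D3(BJ)/def2-SVP, in electronic energy, lowers the barrier, counted from the separated molecules, by 2.6 kcal/mol, while going from the gas phase to the SMD (solvation model based on density) continuum model of toluene at B3LYP-D3(BJ)/def2-SVP, in electronic energy, lowers the barrier, counted from the separated molecules, by 2.4 kcal/mol.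

What remains is where the step leads. The path closes with a reaction energy of -28.7 kcal/mol in electronic energy between the minima at the two ends of the path at ωB97M-V/def2-TZVP//B3LYP-D3(BJ)/def2-SVP in the gas phase. The calculation also gives a reaction energy of -30.8 kcal/mol in electronic energy between the minima at the two ends of the path at B3LYP-D3(BJ)/def2-SVP in the gas phase. The balance comes to a reaction energy of -23.2 kcal/mol in electronic energy between the separate, relaxed molecules of the two sides at ωB97M-V/def2-TZVP//B3LYP-D3(BJ)/def2-SVP in the gas phase. The blind forecast of -52.0 kcal/mol for the reaction energy in electronic energy between the separate, relaxed molecules of the two sides at ωB97M-V/def2-TZVP//B3LYP-D3(BJ)/def2-SVP in the gas phase lies 28.8 kcal/mol under the calculated value.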